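`COC(=O)c1ccc(/[CH:6]=[CH:5]\[CH2:8][N:7]=[N+:3]=[N-:4])cc1`

We start with what is attached to the reacting atoms. C6 carries a benzene ring, and on the ring carbon opposite sits a methyl ester group. That ester group is drawn alike on both sides, and so is the ring. C6 also bears one hydrogen and is double-bonded to C5. C5 bears one hydrogen and is joined to C8, a methylene carbon. C8 holds the azide through N7, and the azide chain runs from N7 through N3 to N4, with a formal plus charge on N3 and a formal minus charge on N4. Let us write the whole step on the board: `COC(=O)c1ccc(/[CH:6]=[CH:5]\[CH2:8][N:7]=[N+:3]=[N-:4])cc1>>COC(=O)c1ccc([C@H:6]([CH:5]=[CH2:8])[N:4]=[N+:3]=[N-:7])cc1`.

On the right-hand side, C6 still bears the ring, and it now bears N4 as well. C5 and C8 make up a vinyl group with a methylene end. The azide now hangs from N4, and N7 is its outer atom, with the formal minus charge. N3 stands in the middle of the azide on both sides.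

The step drawn here, read from left to right, is a [3,3]-sigmatropic shift of an allylic azide (Winstein rearrangement).

Let us name the changes the drawing demands. N4-C6 forms and N7-C8 breaks. C5-C6 drops to a single bond, and C8-C5 rises to a double bond. So the azide lets go of C8 at one of its ends and takes hold of C6 with the other. The drawing stops there, and the path belongs to the calculation.

For the numbers to come, charges are IAO charges and bond orders are Wiberg bond orders in the IAO basis. Also, the level is B3LYP-D3(BJ)/def2-SVP in the gas phase and the energies are given in electronic energy, unless something else is named; a barrier is counted from the minimum at the reactant end of the path.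

Where does the transition state lie? The transition state is reached at 50% of the stretch of the path in which the bonds change. There we look at the pair N4-C6 and N7-C8. The point at 50% of the stretch of the path in which the bonds change has an electronic energy at B3LYP-D3(BJ)/def2-SVP in the gas phase of 25.9 kcal/mol above the minimum at the reactant end of the path, with 2.15 Å for N4-C6 (bond order 0.33), 2.17 Å for N7-C8 (0.32). The climb to that point comes out as a barrier of 25.9 kcal/mol above the minimum at the reactant end of the path, in electronic energy at B3LYP-D3(BJ)/def2-SVP in the gas phase. Beside it stands a barrier of 28.5 kcal/mol above the minimum at the reactant end of the path, in electronic energy at ωB97M-V/def2-TZVP//B3LYP-D3(BJ)/def2-SVP in the gas phase.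

Is this transition state early or late? Early or late is judged here by the bond orders: on average the two forming and breaking bonds have come 51% of their way at the transition state (early under 40%, late over 60%), which makes it central; the place on the way, in per cent of the stretch, is a second measure.

Do N4-C6 and N7-C8 change together or one after the other? Along the path N7-C8 changes before N4-C6. Each of the two bonds has its own midpoint on the stretch. N7-C8 reaches half of its change at 37% of the stretch of the path in which the bonds change, and N4-C6 reaches half of its change at 62% of that stretch. The path has a single stage.

Next we look at the same two bonds, N4-C6 and N7-C8, at one more point. The point at 97% of the stretch of the path in which the bonds change has an electronic energy at B3LYP-D3(BJ)/def2-SVP in the gas phase of 11.5 kcal/mol above the minimum at the reactant end of the path, with 1.55 Å for N4-C6 (bond order 0.85), 2.72 Å for N7-C8 (0.04). From the point at 97% of that stretch the energy has 8.2 kcal/mol yet to fall to the minimum at the product end of the path. The calculation gives a reaction energy of 3.3 kcal/mol between the minima at the two ends of the path, in electronic energy at B3LYP-D3(BJ)/def2-SVP in the gas phase.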